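We begin at the reactant end of the path, with the reaction as drawn on the board: `N#C[C:2](=[CH2:1])[CH2:8][N:6]=[N+:9]=[N-:4]>>N#C[C:2]([CH2:1][N:4]=[N+:9]=[N-:6])=[CH2:8]`.

Let us read the left side slowly. C2 carries the cyano group, a double bond to the methylene carbon C1 and a single bond to C8. C8 in turn holds N6, and the three nitrogens run N6, N9, N4 in a row, with the formal plus on N9 and the formal minus on the terminal N4. Reading the chain from C1 through C2, C8, N6 and N9 to N4, we see that its two ends are the atoms that must join.

Now the right side. The cyano group still stands on C2, and the three nitrogens still run in a row with the formal plus on N9. But N4 is now bonded to C1, the terminal nitrogen carrying the formal minus is N6, and the methylene carbon of the double bond is C8. Both C1 and C8 bear two hydrogens on either side, so the labels are what tells them apart.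

So one bond forms, N4-C1, and one breaks, N6-C8. C8-C2 rises to a double bond, and C2-C1 drops to a single bond.

As drawn, from left to right, this step is a [3,3]-sigmatropic shift of an allylic azide (Winstein rearrangement). The molecules on the two sides of this step are the same, though atoms have changed places: the step is degenerate.

Two conventions go on the board. For the energies, unless something else is named, barriers are counted from the minimum at the reactant end of the path and given in electronic energy, in the gas phase, at B3LYP-D3(BJ)/def2-SVP. Charges are IAO charges and bond orders are Wiberg bond orders in the IAO basis.

We keep our eyes on the two pairs of atoms, N4 with C1 and N6 with C8: at 25% of the stretch of the path in which the bonds change, the electronic energy at B3LYP-D3(BJ)/def2-SVP in the gas phase is 18.1 kcal/mol above the minimum at the reactant end of the path, with N4-C1 at 2.29 Å (bond order 0.15), N6-C8 at 1.68 Å (0.76).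

Where does the transition state lie? The two forming and breaking bonds have made 50% of their change in bond order at the transition state, on average: by that measure (under 40% early, over 60% late) it is central; where it lies on the way, in per cent of the stretch, is another measure. 50% of the stretch of the path in which the bonds change lies before the transition state.

And how high does it stand? The calculation gives a 26.5 kcal/mol barrier at B3LYP-D3(BJ)/def2-SVP in the gas phase, in electronic energy, above the minimum at the reactant end of the path. Beside it we write a 27.9 kcal/mol barrier at ωB97M-V/def2-TZVP//B3LYP-D3(BJ)/def2-SVP in the gas phase, in electronic energy, above the minimum at the reactant end of the path. The path has a single stage.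

How do N4-C1 and N6-C8 stand further along the path? At 100% of the stretch of the path in which the bonds change, the electronic energy at B3LYP-D3(BJ)/def2-SVP in the gas phase is 8.2 kcal/mol above the minimum at the reactant end of the path, with N4-C1 at 1.52 Å (bond order 0.90), N6-C8 at 2.66 Å (0.04).

From the point at 100% of that stretch the energy has 8.2 kcal/mol yet to fall to the minimum at the product end of the path. For the step as drawn, the calculation finds a 0.0 kcal/mol reaction energy at B3LYP-D3(BJ)/def2-SVP in the gas phase, in electronic energy, between the minima at the two ends of the path.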